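`Fc1ccc([C:9]#[N+:5][CH2-:3])cc1.C[C:6]#[C:2]C=O`

The nitrile ylide carries a fluorophenyl ring on C9, with the fluorine para to C9, and C9 is joined by a triple bond to the formally positive N5. The other neighbour of N5 is C3, a methylene end with the formal negative charge. C3 therefore bears hydrogens and no carbon group. In the alkyne, C6 bears a methyl group and C2 bears an aldehyde group, each attached directly through its carbon.

The reaction as drawn is `Fc1ccc([C:9]#[N+:5][CH2-:3])cc1.C[C:6]#[C:2]C=O>>C[C:6]1=[C:2](C=O)[CH2:3][N:5]=[C:9]1c1ccc(F)cc1`.

As drawn, from left to right, this step is a 1,3-dipolar cycloaddition of a nitrile ylide to an alkyne.

Two bonds form, C9-C6 and C3-C2. C9 and C3 are the two ends of the chain through N5, and C6 and C2 are the two carbons of the alkyne. The drawing fixes the pairing: the aryl-bearing C9 goes with the methyl-bearing C6, and the methylene carbon C3 goes with the aldehyde-bearing C2. The product as drawn holds a five-membered ring with one nitrogen. C6-C2, triple in the alkyne, is drawn double in that ring, and so is C9-N5, triple in the nitrile ylide.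

Three matters lie beyond the drawing: the height of the path, the place of the transition state on it, and the energy between its two ends. Energies are given in electronic energy at B3LYP-D3(BJ)/def2-SVP in the gas phase and a barrier is counted from the complex of the two partners, unless something else is named. Bond orders are Wiberg bond orders in the IAO basis.

The atoms to watch along the path are the pairs C9, C6 and C3, C2. Once 25% of the stretch of the path in which the bonds change lies behind, the electronic energy at B3LYP-D3(BJ)/def2-SVP in the gas phase has come to 8.9 kcal/mol above the complex of the two partners; C9-C6 measures 2.34 Å (bond order 0.23), C3-C2 measures 2.72 Å (0.11).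

Where does the transition state lie? The transition state lies at 28% of the stretch of the path in which the bonds change. Judged by how far the bond changes have come at the transition state, 18% on average (under 40% early, over 60% late), the transition state is early; the per cent of the stretch says where it lies on the way, which is another measure.

How high is this transition state? The calculation gives a barrier of 9.0 kcal/mol at B3LYP-D3(BJ)/def2-SVP in the gas phase, in electronic energy, above the complex of the two partners, and beside it stands a barrier of 10.2 kcal/mol at ωB97M-V/def2-TZVP//B3LYP-D3(BJ)/def2-SVP in the gas phase, in electronic energy, above the complex of the two partners. Along the path the bonds change in one stage.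

The same two bonds, C9-C6 and C3-C2, are the ones to read at the next point. Once 76% of the stretch of the path in which the bonds change lies behind, the electronic energy at B3LYP-D3(BJ)/def2-SVP in the gas phase has come to 27.4 kcal/mol below the complex of the two partners; C9-C6 measures 1.68 Å (bond order 0.91), C3-C2 measures 2.01 Å (0.68). From the point at 76% of that stretch the energy has 57.4 kcal/mol yet to fall to the minimum at the product end of the path. The step has a -84.8 kcal/mol reaction energy at B3LYP-D3(BJ)/def2-SVP in the gas phase, in electronic energy, between the minima at the two ends of the path.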